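Notes for later, reading the drawing: `Br[C:5]#[N+:2][O-:4].CO[C:8]1=[CH:3]CCC1=O>>CO[C@:8]12C(=O)CC[C@H:3]1[C:5](Br)=[N:2][O:4]2`. In it, C5 carries bromine, C8 carries a methoxy group and sits right beside the ketone carbon, and C3 carries one hydrogen and a methylene neighbour. The step drawn here, read from left to right, is a 1,3-dipolar cycloaddition of a nitrile oxide to an alkene.

The left side has two molecules. One is a three-atom chain of C5, N2 and O4 with a triple bond between C5 and N2, a formal plus charge on N2 and a formal minus charge on O4. The other is a five-membered cyclic ketone with a double bond between C3 and C8; two methylene groups link C3 to the ketone carbon. The right side has one neutral molecule, a bicycle of two five-membered rings that share C3-C8. One ring is the old ketone ring. The other runs O4, N2, C5, C3, C8. Two new bonds make it: C5-C3 forms and O4-C8 forms. No bond is lost outright. C3-C8 drops to a single bond, and C5-N2 is drawn double on this side. C8 ends up bonded to two oxygens and two ring carbons, and both C3 and C8 are drawn as stereocentres.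

The comparison is of electronic energies in the gas phase; by reaction energy is meant the difference between the separate, relaxed molecules of the two sides; both levels are run on one set of geometries, from B3LYP-D3(BJ)/def2-SVP. At M06-2X/def2-TZVP this step's reaction energy is -49.6 kcal/mol; at ωB97M-V/def2-TZVP it is -54.7 kcal/mol; that is a shift of -5.1 kcal/mol. Among the 1,539 steps counted for this class, the same change of level shifts the reaction energy by -4.3 kcal/mol in the median, by -5.1 kcal/mol to -3.3 kcal/mol in eight of ten; this step is among those counted and lies at the lower end of that span. With a further step of this class in hand, the class's rule gives its reaction energy at ωB97M-V/def2-TZVP as the one at M06-2X/def2-TZVP less 4.3 kcal/mol, with a margin of 1.0 kcal/mol (how far the span above reaches from its median); the margin is on the shift between the two levels alone, not on how accurate either level is. Applied to this step, the rule turns -49.6 kcal/mol into -53.9 kcal/mol (less 4.3 kcal/mol), where ωB97M-V/def2-TZVP gives -54.7 kcal/mol; the difference, 0.8 kcal/mol, is inside the margin.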